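Named by their atom labels, the bonds to be made and broken are those of `C[c:6]1[n:11][n:5][cH:2][n:4][n:7]1.CC/[CH:9]=[CH:10]/C=O>>CC[C@H:9]1[C@@:6]2(C)[N:11]=[N:5][C@H:2]([N:4]=[N:7]2)[C@@H:10]1C=O`. As drawn, from left to right, this step is a Diels-Alder reaction of an azine with an alkene. C6-C9 and C2-C10 are the two new bonds on the product side, and no bond breaks as drawn. The azine is a six-membered ring of four nitrogen atoms and two carbon atoms, and it carries one methyl group. Its ring runs C6, N11, N5, C2, N4, N7; the methyl group stands on C6, and C2 bears a hydrogen. The alkene is an open-chain aldehyde whose double bond C9-C10 is drawn trans, with an ethyl group and a hydrogen on C9, and the aldehyde group and a hydrogen on C10. The product is a bridged bicycle with C6 and C2 as its bridgeheads, joined by three two-atom bridges: C9-C10, N11-N5 and N7-N4. C9-C10 drops to a single bond. N11-N5 and N7-N4 are drawn as double bonds in the product, and C6-N11, C6-N7, N5-C2 and N4-C2 as single bonds. The drawing of the product gives a defined configuration at C2, C6, C9 and C10. Electronic energies in the gas phase are used throughout; both levels are run on one set of geometries, from B3LYP-D3(BJ)/def2-SVP; a reaction energy is the difference between the separate, relaxed molecules of the two sides. This step's reaction energy is -17.5 kcal/mol at M06-2X/def2-TZVP and -20.5 kcal/mol at ωB97M-V/def2-TZVP; that is a shift of -3.0 kcal/mol. Within the class, over 586 counted steps, the median shift is -3.1 kcal/mol and eight of ten fall between -3.7 kcal/mol and -2.6 kcal/mol; among those counted, this step lies inside that span. For a further step of this class, its reaction energy at M06-2X/def2-TZVP less 3.1 kcal/mol stands for the one at ωB97M-V/def2-TZVP, usually to within 0.6 kcal/mol (how far the span above reaches from its median); such a margin covers the move from one level to the other and says nothing of the error left at the second. On this step: -17.5 kcal/mol less 3.1 kcal/mol gives -20.6 kcal/mol; at ωB97M-V/def2-TZVP the calculation gives -20.5 kcal/mol, a gap of 0.1 kcal/mol, inside the margin.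

How often such an estimate holds was counted on some computed cases of the class; for further cases it may hold less often.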